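`C=C/[CH:4]=[N+:2](/C)[O-:3].CCO[C:1]#[CH:9]>>C=C[C@@H:4]1[N:2](C)[O:3][C:1](OCC)=[CH:9]1`

`CC(=O)/[CH:4]=[N+:2](/C)[O-:3].CCO[C:1]#[CH:9]>>CCO[C:1]1=[CH:9][C@H:4](C(C)=O)[N:2](C)[O:3]1`

The two reactions shown share their class: either one, taken from left to right as drawn, is a 1,3-dipolar cycloaddition of a nitrone to an alkyne.

The one change between the two structures is the group on C4: a vinyl group in the vinyl member, an acetyl group in the acetyl member. On the left-hand side of each reaction stand two molecules. One is the nitrone, with C4 doubly bonded to N2, and with a methyl group and O3 also on N2; N2 carries the positive charge and O3 the negative one. The other is the alkyne, with C1 triply bonded to C9, an ethoxy group on C1 and a hydrogen on C9. On the right-hand side stands one molecule, with a ring of five atoms running C4, N2, O3, C1, C9. The same two bonds are new in both reactions: C4-C9 forms and O3-C1 forms. C4-N2 drops to a single bond, C1-C9 is a double bond on the right-hand side, and the charges on N2 and O3 are gone. The changed group is bonded directly to C4, an atom whose bonds change: on the nitrone at the left, on the ring at the right. In the acetyl member the atom on C4 is the carbonyl carbon; in the vinyl member it is an alkene carbon.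

Neither the kind of energy nor the medium changes: each number is an electronic reaction energy in the gas phase; at neither level is a structure relaxed again: reactants and products stand as optimised at B3LYP-D3(BJ)/def2-SVP; a reaction energy is, for both members, the difference between the separate, relaxed molecules of the two sides, left-hand side subtracted from right-hand side; which member has the lower, that is the more negative, reaction energy is said only for differences above 1.0 kcal/mol.

The reaction energies at B3LYP/def2-SVP are -46.9 kcal/mol (the vinyl member) and -50.7 kcal/mol (the acetyl member); the difference comes to 3.8 kcal/mol, and the lower value belongs to the acetyl member.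

At B3LYP-D3(BJ)/def2-SVP the reaction energy of the vinyl member is -52.3 kcal/mol and that of the acetyl member -56.8 kcal/mol, so that the acetyl member lies 4.5 kcal/mol lower.

On paper, the acetyl member's reaction forwards and the vinyl member's backwards add up to an exchange, whose energy is the acetyl member's reaction energy less the vinyl member's.

The shifts from B3LYP/def2-SVP to B3LYP-D3(BJ)/def2-SVP are -5.4 kcal/mol (the vinyl member) and -6.1 kcal/mol (the acetyl member); the difference reads -3.8 kcal/mol at B3LYP/def2-SVP and -4.5 kcal/mol at B3LYP-D3(BJ)/def2-SVP and so changes by 0.7 kcal/mol.

In this class, where 301 pairs of 307 reactions are counted, 0.6 kcal/mol is the median size of a difference's change, 6.6 kcal/mol that of a reaction energy's shift; in eight pairs out of ten the change is 1.3 kcal/mol or less; a lower member can be named at B3LYP/def2-SVP in 211 pairs: at B3LYP-D3(BJ)/def2-SVP the same member is lower in 178, the other in none, and the call is too close in 33; this pair was itself counted.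

In the case of one more pair from this class, no correction is applied: the difference at B3LYP/def2-SVP is taken over at B3LYP-D3(BJ)/def2-SVP, and eight times out of ten that misses by 1.3 kcal/mol or less; the ranking is kept in 178 of 211 ranked pairs; one reaction energy alone shifts by 6.6 kcal/mol in the median, at least double the 0.6 kcal/mol of a difference; the counts compare one setting with the other and give no verdict on either level.

In this pair the difference changes by 0.7 kcal/mol, within the rule's 1.3 kcal/mol; at B3LYP/def2-SVP as at B3LYP-D3(BJ)/def2-SVP, the lower reaction energy belongs to the acetyl member.

How often such an estimate holds was counted on some computed cases of the class; for further cases it may hold less often.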